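The forecaster thought that two electron-poor molecules were meeting here. The reaction as drawn is `CS(=O)(=O)[C:8]([CH:3]=[CH2:9])=[CH2:5].O=C1OC(=O)[CH:2]=[CH:6]1>>CS(=O)(=O)[C:8]1=[CH:3][CH2:9][C@H:6]2C(=O)OC(=O)[C@H:2]2[CH2:5]1`. As drawn, from left to right, this step is a Diels-Alder reaction. Partner A is `[CH2:9]=[CH:3][C:8](=[CH2:5])S(C)(=O)=O`, which bears C3, C5, C8 and C9, and partner B is `O=C1[CH:6]=[CH:2]C(=O)O1`, which bears C2 and C6. In partner A the four carbons C5, C8, C3 and C9 form an unbroken chain, and C8 carries the methylsulfonyl group. In partner B the double-bonded carbons C2 and C6 belong to the five-membered anhydride ring, and each is joined to a carbonyl carbon. Two bonds form, C9-C6 and C5-C2, and they close a six-membered ring fused to the anhydride ring. In the drawn product C3-C8 rises to a double bond, while C9-C3, C8-C5 and C6-C2 each drop to a single bond.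

The forecaster reasoned that the two carbonyl groups should make partner B strongly electron-poor. It reasoned that the methylsulfonyl group should pull electron density out of partner A. The forecaster expected a weaker donor-acceptor interaction from this pairing and a barrier noticeably higher than for a plain diene. The two ends of the diene should also be unequal. The forecaster reasoned that C5 next to the sulfonyl group should be the more depleted end and that C9 should keep more electron density. The forecaster expected C9-C6 to be shorter than C5-C2 at the transition state. The forecaster judged that an exothermic step with such a barrier should have a central transition state.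

The calculation locates a saddle point with a single imaginary frequency of 445i cm-1. The path has a single stage. The reacting atoms form a ring of six atoms in an endo transition state. The optimised structure has a C9-C6 distance of 2.24 Å at the transition state. The forecast of 2.18 Å for C9-C6 came out 0.06 Å too short, which counts as a hit. The other new bond shows a C5-C2 distance of 2.30 Å. The forecast of 2.32 Å for C5-C2 came out 0.02 Å too long, which counts as a hit. C9-C6 at the transition state, 2.24 Å, is shorter than C5-C2, 2.30 Å. The finished bonds measure a C9-C6 distance of 1.55 Å at the product end of the path and a C5-C2 distance of 1.54 Å. Of the stretching of the two forming bonds in the imaginary mode, C9-C6 makes up 51%.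

How far have the bonds come? Charges are IAO charges and bond orders are Wiberg bond orders in the IAO basis, at B3LYP-D3(BJ)/def2-SVP. The new bonds carry C9-C6 with a bond order of 0.33 at the transition state and C5-C2 with a bond order of 0.31. On average the two forming bonds stand at 32% of their change in bond order. At the transition state, C9-C6 and C5-C2 are about equally far along, and the computed structure has a synchronicity of 0.96 at the transition state. Along the chain of partner A stand C3-C8 with a bond order of 1.35 at the transition state, C9-C3 with a bond order of 1.50 and C8-C5 with a bond order of 1.51. The ring of partner B contributes C6-C2 with a bond order of 1.46. The blind forecast that the transition state would be central does not hold: this is an early transition state.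

The energies remain. What follows is electronic energy at ωB97M-V/def2-TZVP on geometries from B3LYP-D3(BJ)/def2-SVP in the gas phase, with each barrier counted from the separated molecules, wherever nothing else is named. Over the whole step the calculation has a reaction energy of -51.6 kcal/mol at ωB97M-V/def2-TZVP//B3LYP-D3(BJ)/def2-SVP in the gas phase, in electronic energy, between the separate, relaxed molecules of the two sides. The frontier orbitals of the separate partners come next. The gap from the HOMO of partner A to the LUMO of partner B at B3LYP-D3(BJ)/def2-SVP, 4.0 eV, is smaller than the gap from the HOMO of partner B to the LUMO of partner A at B3LYP-D3(BJ)/def2-SVP, 6.5 eV. The cost of bringing each partner into its transition-state shape is the other part of the account. The electronic distortion energy of partner B at B3LYP-D3(BJ)/def2-SVP in the gas phase, 8.5 kcal/mol, is smaller than that of partner A, 18.8 kcal/mol. The 18.8 kcal/mol of electronic energy to distort partner A, the 8.5 kcal/mol of electronic energy to distort partner B and the electronic interaction energy of -23.3 kcal/mol between them add up to the barrier of 4.0 kcal/mol in electronic energy above the separated molecules at B3LYP-D3(BJ)/def2-SVP in the gas phase. The height itself depends on the method applied to the same geometries. One set of structures, the saddle point and the minima on both sides as optimised at B3LYP-D3(BJ)/def2-SVP, gives a barrier in electronic energy above the separated molecules in the gas phase of 4.0 kcal/mol at B3LYP-D3(BJ)/def2-SVP, 15.6 kcal/mol at B3LYP/6-31G(d), 8.2 kcal/mol at B3LYP-D3(BJ)/def2-TZVP, 8.8 kcal/mol at ωB97X-D/def2-SVP and 11.5 kcal/mol at ωB97M-V/def2-TZVP. The blind forecast of 23.0 kcal/mol for the barrier in electronic energy above the separated molecules at ωB97M-V/def2-TZVP//B3LYP-D3(BJ)/def2-SVP in the gas phase came out 11.5 kcal/mol too high.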